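`[CH2:6]=[CH2:7].NO[CH2:2][NH2:1]`

Which bonds have to be made and broken among C2, N1, C6, C7, H2 and H1 in `[CH2:6]=[CH2:7].NO[CH2:2][NH2:1]>>[CH3:6][CH3:7].[H]/[N:1]=[CH:2]/ON`, and how high is the barrier?

In this step, as in every member of its class, two carbon-hydrogen bonds form, a carbon-hydrogen bond breaks, a hydrogen-nitrogen bond breaks, a carbon-nitrogen single bond becomes a double bond and a carbon-carbon double bond becomes a single bond; the members are steps that start from two molecules, all from a public data set and recomputed here. The sorting looks at the changing bonds and at which of them share an atom, at nothing beyond in the molecules; the members hold up to 10 non-hydrogen atoms.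

The bonds to make are C7-H2 and C6-H1; the bonds to break are H2-C2 and H1-N1. One of the two molecules is ethene, whose C6 and C7 are joined by a double bond and each carry two hydrogens. The other is a chain of four non-hydrogen atoms: a terminal amino group on an oxygen, that oxygen on C2, and C2 on N1. C2 is a methylene carbon holding H2, a second hydrogen, the oxygen and N1. N1 holds H1, a second hydrogen and C2. Both molecules are neutral as drawn, with no formal charge on any atom. H2 and H1 sit on the neighbouring atoms C2 and N1, and the two atoms that take them up, C6 and C7, are neighbours as well. At the saddle point the reacting atoms C7, H2, C2, N1, H1 and C6 form a ring of six atoms. C2-N1 rises to a double bond, and C7-C6 drops to a single bond. The products are ethane, with H1 new on C6 and H2 new on C7, and an imine whose C2 bears one hydrogen and the oxygen with its amino group, and whose N1 bears one hydrogen.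

B3LYP-D3(BJ)/def2-SVP, gas phase, for energies, geometries and harmonic frequencies alike; in this class two molecules meet at the saddle point, and both barriers count from the separated molecules. The zero-point energy is the vibrational energy left at absolute zero; the saddle point's share less the starting point's is added to the electronic barrier. This step has an electronic barrier of 38.1 kcal/mol; with zero-point energy it stands at 34.9 kcal/mol: a correction of -3.2 kcal/mol. 51 of this class's steps give a median correction of -3.2 kcal/mol; their middle four fifths span -3.7 kcal/mol to -2.8 kcal/mol; the step told here lies inside that range. With 3.2 kcal/mol taken off, the electronic barrier met the barrier with zero-point energy within 0.5 kcal/mol in at least four of five counted steps; the same serves for a further step of the class. 38.1 kcal/mol less 3.2 kcal/mol leaves 34.9 kcal/mol; computed: 34.9 kcal/mol; the gap, 0.0 kcal/mol, lies inside the margin.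

How often such an estimate holds was counted on some computed cases of the class; for further cases it may hold less often.

With the geometries unchanged, a better level, ωB97M-V/def2-TZVP, gives this step an electronic barrier of 48.0 kcal/mol.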